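Let us put the step on the board: `CCOC(=O)/[CH:9]=[CH:5]/[CH2:2][Se@:1](C)=[O:8]>>CCOC(=O)[C@H:9]([CH:5]=[CH2:2])[O:8][Se:1]C`. The forecaster reasoned straight away that selenium was large and polarizable and that its bond to carbon was weak.

Now we read the drawing slowly, atom by atom. On the left, C2 carries Se1, and Se1 carries a methyl group and O8. C2 is joined to C5, C5 is doubly bonded to C9, and C9 carries the ester group. On the right, O8 is bonded to C9, Se1 is bonded to O8, and C5 and C2 share the double bond at the end of the chain. So C9-O8 forms and C2-Se1 breaks. C5-C2 rises to a double bond, C9-C5 drops to a single bond, and Se1-O8 drops to a single bond. At the transition state the reacting atoms Se1, O8, C9, C5 and C2 form a ring of five atoms. The step drawn here, read from left to right, is a [2,3]-sigmatropic rearrangement of an allylic sulfoxide or selenoxide (the Mislow-Evans type).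

Let us go back to the forecaster's line of thought. The forecaster judged the selenium-oxygen bond to be highly polarized. It reasoned that O8 should be nucleophilic enough to attack C9 without much help. The forecaster argued that the ester group would pull electron density from C9, and that this should help the oxygen approach, but it mistook C9 for the carbon that the ester makes electrophilic, which is the far carbon, C5. It expected some conjugation to be lost as the alkene shifted, and it judged that the two effects would roughly cancel. The forecaster concluded that this balance would give a barrier it could name.

The look of the transition state came next in that reasoning. The forecaster reasoned that the product was the more stable side, so the transition state should come early. It expected the C2-Se1 bond to be stretched only moderately and the C9-O8 bond to be still long. The double bond should still lie mostly between C5 and C9, and that would complete the early picture.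

Now we turn to the calculation, and our opening question is how high the climb is. For everything that comes, barriers are counted from the reactant at its lowest located minimum; unless something else is named they are given in free energy (harmonic, 1 M), in the gas phase, at ωB97M-V/def2-TZVP//B3LYP-D3(BJ)/def2-SVP. On the geometries optimised at B3LYP-D3(BJ)/def2-SVP, the saddle point's and those of the minima on both sides, the barrier in free energy (harmonic, 1 M) above the reactant at its lowest located minimum in the gas phase comes to 8.8 kcal/mol at B3LYP-D3(BJ)/def2-SVP, 9.2 kcal/mol at B3LYP-D3(BJ)/6-31G(d), 17.7 kcal/mol at M06-2X/def2-TZVP, 15.6 kcal/mol at ωB97X-D/def2-SVP and 17.5 kcal/mol at ωB97M-V/def2-TZVP. The blind forecast of 17.0 kcal/mol for the barrier in free energy (harmonic, 1 M) above the reactant at its lowest located minimum at ωB97M-V/def2-TZVP//B3LYP-D3(BJ)/def2-SVP in the gas phase lies 0.5 kcal/mol under the calculated value and counts as a hit.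

Two further numbers are worth a look while we are on the climb. Going from the gas phase to the SMD (solvation model based on density) continuum model of toluene at B3LYP-D3(BJ)/def2-SVP, in electronic energy, raises the barrier, counted from the reactant at its lowest located minimum, by 1.9 kcal/mol. Going from the gas phase to the SMD (solvation model based on density) continuum model of acetonitrile at B3LYP-D3(BJ)/def2-SVP, in electronic energy, raises the barrier, counted from the reactant at its lowest located minimum, by 3.7 kcal/mol. As for the balance between the two sides of the step, we have a reaction energy of -11.2 kcal/mol in free energy (harmonic, 1 M) between the separate, relaxed molecules of the two sides at ωB97M-V/def2-TZVP//B3LYP-D3(BJ)/def2-SVP in the gas phase.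

Next we walk along the path itself. The path has a single stage. For the breaking bond we find C2-Se1 at 2.05 Å at the reactant end of the path and C2-Se1 at 2.61 Å at the transition state. The forecast of 2.35 Å for C2-Se1 is 0.26 Å shorter than the calculated value. The optimised structures show the new bond with C9-O8 at 1.43 Å at the product end of the path and C9-O8 at 2.08 Å at the transition state. The forecast of 2.05 Å for C9-O8 is 0.03 Å shorter than the calculated value and counts as a hit.

Lengths are one measure, and we want bond orders and charges as well. Here the bond orders are of Wiberg's kind, in the IAO basis and the charges are IAO charges, at B3LYP-D3(BJ)/def2-SVP. The saddle point carries a C9-O8 bond order of 0.35 at the transition state and a C2-Se1 bond order of 0.34. Along the chain and in the ring we also read a C5-C2 bond order of 1.51, a C9-C5 bond order of 1.40 and an Se1-O8 bond order of 1.17. By these bond orders, the forecast that the double bond would still lie mostly between C5 and C9 does not hold. On selenium the calculation has a charge of 1.09 e on Se1 at the reactant end of the path and a charge of 0.73 e on Se1 at the transition state. On the oxygen it has a charge of -0.85 e on O8 at the reactant end of the path and a charge of -0.69 e on O8 at the transition state.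

Now we can ask how far the step has come at the saddle point. C9-O8 has made 34% of its change in bond order, and C2-Se1 has made 56% of its change in bond order. At the transition state, C2-Se1 is further along than C9-O8. The two forming and breaking bonds have made 45% of their change in bond order on average at the transition state, with a synchronicity of 0.76 at the transition state. The blind forecast that the transition state would be early does not hold: this is a central transition state.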